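`[C@H:4]([C:2]#[C:8]c1cnc(s1)Oc1c(Cl)cc(OC2CCCCC2)cc1)(NC(=O)C)C.[N:7]1([O:1])C(c2c(cccc2)C1=O)=O`

Let us begin with the bonds we have to make and break, C4-H4 and H4-O1, and put the reaction on the board: `[C@H:4]([C:2]#[C:8]c1cnc(s1)Oc1c(Cl)cc(OC2CCCCC2)cc1)(NC(=O)C)C.[N:7]1([O:1])C(c2c(cccc2)C1=O)=O>>C1CCCC(Oc2ccc(c(Cl)c2)Oc2sc(cn2)[C:8]#[C:2][C:4](C)NC(C)=O)C1.[OH:1][N:7]1C(=O)c2c(C1=O)cccc2`. C4-H4 breaks in the substrate, and H4-O1 forms on the phthalimide oxyl. In kind, the step is a hydrogen atom transfer to the phthalimide N-oxyl radical.

What stands around the reacting atoms? C4 bears H4, a methyl group, the nitrogen of an acetyl amide, and C2, one carbon of the alkyne. C2 is triply bonded to C8, and C8 is attached to a ring that holds sulfur and nitrogen. In the phthalimide oxyl, O1 is bonded to N7, and N7 sits between the two carbonyl groups. We have some questions for the board. How long are the forming and the breaking bond at the saddle point? What happens to C4-C2 and C2-C8, next to the carbon that gives up H4? What happens to N7-O1, next to the oxygen that takes it up?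

We take the hydrogen to begin with. The saddle point has an H4-O1 separation of 1.28 Å and C4-H4 at 1.28 Å. Beside these we write C4-H4 at 1.09 Å at the path's start and H4-O1 at 0.97 Å at the product end of the path.

Now the neighbours. The drawing gives C4-C2 as a single bond on both sides of the arrow. The calculation gives C4-C2 of length 1.47 Å at the path's start, C4-C2 at 1.43 Å at the transition state and C4-C2 at 1.37 Å at the product end of the path. C2-C8 is drawn as a triple bond on both sides. For this bond we find C2-C8 measuring 1.20 Å at the path's reactant end, C2-C8 at 1.21 Å in the transition structure and C2-C8 at 1.23 Å at the end of the path. N7-O1 is drawn as a single bond on both sides. The optimised structures have N7-O1 at 1.25 Å at the reactant end of the path, N7-O1 at 1.32 Å in the transition structure and N7-O1 at 1.36 Å at the path's end.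

That leaves the energies. For these, the scale is gas-phase electronic energy, from the complex of the two partners. The neural network potential OrbMol v2 gave both geometries and energies. The potential aims to copy ωB97M-V/def2-TZVPD. Every electronic energy holds a correction from a small network trained on similar steps at the potential's target DFT level.

How high is the climb for this hydrogen transfer? We arrive at a barrier that comes to 20.0 kcal/mol. And what is the balance of the whole step? On the board we write a -1.3 kcal/mol reaction energy between the path's two minima, where the products stay together as one complex. One conformer and arrangement of the partners was followed, and a lower one may exist. Zero-point energy is left out of the electronic energies, while a hydrogen moves in this step.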